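Read the drawing first. In `O=[N+]([O-])c1ccc([C:2]#[N+:1][O-:6])cc1` the carbon C2 carries the para-nitrophenyl ring and is triply bonded to N1, and N1 carries the terminal oxygen O6, with a formal plus on N1 and a formal minus on O6. In `C[C:4](F)=[CH2:7]` the double bond joins C4 and C7: C4 holds a methyl group and a fluorine, and C7 is a bare methylene with two hydrogens. Each partner has one end with groups on it, C2 and C4, and one bare end, O6 and C7.

Two ends meet two ends, and there are two ways to pair them. The first pairing is `O=[N+]([O-])c1ccc([C:2]#[N+:1][O-:6])cc1.C[C:4](F)=[CH2:7]>>C[C@:4]1(F)[O:6][N:1]=[C:2](c2ccc([N+](=O)[O-])cc2)[CH2:7]1`. Here C2-C7 forms and O6-C4 forms, and the oxygen lands on the substituted carbon. This is the substituted carbon at oxygen path, with the product `C[C@@:4]1(F)[CH2:7][C:2](c2ccc([N+](=O)[O-])cc2)=[N:1][O:6]1`, where C4 sits between O6 and C7. The second pairing is `O=[N+]([O-])c1ccc([C:2]#[N+:1][O-:6])cc1.C[C:4](F)=[CH2:7]>>C[C@@:4]1(F)[C:2](c2ccc([N+](=O)[O-])cc2)=[N:1][O:6][CH2:7]1`. Here C2-C4 forms and O6-C7 forms, and the aryl-bearing carbon lands on the substituted carbon. This is the substituted carbon at carbon path, with the product `C[C@:4]1(F)[CH2:7][O:6][N:1]=[C:2]1c1ccc([N+](=O)[O-])cc1`, where C4 sits between C2 and C7. Both products hold a five-membered ring built from C2, N1, O6 and the two alkene carbons, and in both the alkene's double bond drops to a single bond and the C2-N1 triple bond drops to a double bond.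

The forecaster reasoned that pairing C2 with C4 would bring the two substituted ends together and would be costly at the transition state. It reasoned that letting the small O6 approach C4 would avoid that cost. The forecaster thought that C2 would be the more electrophilic end of the dipole and that C7 would be the most nucleophilic site of the alkene. It reasoned that the methyl group and the fluorine would push density toward C7. The forecaster argued that the nitro group would strengthen the preference for C2 to attack C7. The forecaster expected that the path forming C2-C7 and O6-C4 would have the clearly lower barrier. The forecaster guessed a size for the gap as well.

Energies come in here. Unless something else is named, an energy here is an electronic energy at ωB97M-V/def2-TZVP on geometries from B3LYP-D3(BJ)/def2-SVP in the gas phase, and a barrier is counted from the separated molecules. First, the ordering of the two paths: the blind forecast that the substituted carbon at oxygen path would have the lower barrier holds: the barrier in electronic energy above the separated molecules at ωB97M-V/def2-TZVP//B3LYP-D3(BJ)/def2-SVP in the gas phase on the substituted carbon at oxygen path, 14.0 kcal/mol, is lower than that on the substituted carbon at carbon path, 18.6 kcal/mol. The blind forecast of 4.0 kcal/mol for the gap by which the substituted carbon at oxygen path would lie below the other, both barriers taken in electronic energy above the separated molecules at ωB97M-V/def2-TZVP//B3LYP-D3(BJ)/def2-SVP in the gas phase, came out 0.6 kcal/mol too small, which counts as a hit.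

At the fork itself, the substituted carbon at oxygen path is favoured over the substituted carbon at carbon path, of the paths computed. In the calculation, the barrier in electronic energy above the separated molecules at ωB97M-V/def2-TZVP//B3LYP-D3(BJ)/def2-SVP in the gas phase of the substituted carbon at carbon path lies 4.6 kcal/mol above that of the substituted carbon at oxygen path.

What do the two transition states look like? Both have the reacting atoms in a ring of five atoms. For what comes next, by bond order is meant the Wiberg bond order in the IAO basis, by charge the IAO charge, at B3LYP-D3(BJ)/def2-SVP. The transition state is early in both paths. How far have the forming bonds come at each one? The mean share of their change in bond order that the two forming bonds have made at the transition state of the substituted carbon at oxygen path, 23%, is smaller than that at the transition state of the substituted carbon at carbon path, 30%. And how evenly do they move? The synchronicity at the transition state of the substituted carbon at carbon path, 0.92, is larger than that at the transition state of the substituted carbon at oxygen path, 0.75.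

Now the charges, atom by atom, starting with the dipole's carbon. The charge on C2 at the transition state of the substituted carbon at oxygen path, 0.03 e, and that at the transition state of the substituted carbon at carbon path, 0.01 e, are about the same. At the terminal oxygen, the charge on O6 at the transition state of the substituted carbon at oxygen path, -0.32 e, is more negative than that at the transition state of the substituted carbon at carbon path, -0.28 e. On the substituted alkene carbon there is C4 with a charge of 0.34 e at the transition state of the substituted carbon at oxygen path beside C4 with a charge of 0.27 e at the transition state of the substituted carbon at carbon path. The methylene end has C7 with a charge of -0.37 e at the transition state of the substituted carbon at oxygen path beside C7 with a charge of -0.28 e at the transition state of the substituted carbon at carbon path.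

Then the two ring products. The reaction energy in electronic energy between the separate, relaxed molecules of the two sides at ωB97M-V/def2-TZVP//B3LYP-D3(BJ)/def2-SVP in the gas phase on the substituted carbon at oxygen path, -58.9 kcal/mol, is lower than that on the substituted carbon at carbon path, -47.5 kcal/mol.

One more pair of barriers to keep in these notes: the barrier in electronic energy above the separated molecules at B3LYP-D3(BJ)/def2-SVP in the gas phase on the substituted carbon at carbon path, 13.1 kcal/mol, is higher than that on the substituted carbon at oxygen path, 8.8 kcal/mol.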